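On seeing `C[C@H:1]1C[C@@:9]1(C)[C:5](C)(C)[CH:3]=O` beside `CC(C)=C(C)C[C@H](C)C=O`, the forecaster thought of the three-membered ring's edge as something that could play the part of a double bond. The forecaster pictured the formyl carbon sliding across that edge while the ring opens.

What do the drawings alone say? In the reactant C3, the aldehyde carbon, sits on C5, a carbon that also bears two methyl groups and is joined to the ring carbon C9. C9 carries a methyl group and is bonded within the three-membered ring to C1, which has a methyl group of its own. In the product the ring is gone. C1-C3 forms. C9-C1 breaks. C5-C3 breaks. C9-C5 rises to a double bond, and each of its two carbons then has two carbon neighbours besides the other. The labelled reaction is `C[C:5](C)([CH:3]=O)[C@:9]1(C)C[C@@H:1]1C>>C[C:5](C)=[C:9](C)C[C@H:1](C)[CH:3]=O`, and the reacting atoms C1, C3, C5 and C9 form a ring of four atoms at the transition state.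

How high should the climb be? The forecaster reasoned that the methyl groups on C5, C9 and C1 would steady whatever open-shell or cationic character builds up as the ring bond stretches. It reasoned that an acyl-like carbon should part from its neighbour more readily than a plain alkyl group would. The forecaster argued that overlap in a four-centre shift would nevertheless be poor, so that the barrier should stay well above easy reach yet below that of a case lacking the small ring and the substituents.

How long should the breaking bonds be at the top? The forecaster expected both to be stretched well beyond a normal single bond, and it expected C9-C1, as the weaker ring bond, to be the longer of the two. Where on the path should the top lie? The forecaster judged that the saddle point would be central.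

Now to the calculation, and the geometry comes before any energy. The ring bond is the place to start: the optimised structures show a C9-C1 distance of 1.53 Å at the reactant end of the path and a C9-C1 distance of 2.07 Å at the transition state. On this ring bond, the forecast of 2.25 Å for C9-C1 was 0.18 Å too long. The bond that releases the formyl carbon is the next thing to know, and here the structures have a C5-C3 distance of 1.53 Å at the reactant end of the path and a C5-C3 distance of 1.69 Å at the transition state. The forecast of 2.10 Å for C5-C3 was 0.41 Å too long. The new bond completes the geometry, with a C1-C3 distance of 1.99 Å.

Lengths alone do not tell how far each bond has changed, and a second measure is needed; the charges are IAO charges and the bond orders are of Wiberg's kind, in the IAO basis, at B3LYP-D3(BJ)/def2-SVP. By that measure C9-C1 has covered 74% of the way to its product bond order at the transition state, while C5-C3 has covered 26% of the way to its product bond order. For the bond being made, C1-C3 has covered 54% of the way to its product bond order. Over the set, on average the three forming and breaking bonds stand at 52% of their change in bond order. As to where the top lies on the path, the blind forecast that the transition state would be central holds: the saddle point is central.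

What remains to be known is the height itself, and a height needs a convention: energies are given in electronic energy at ωB97M-V/def2-TZVP//B3LYP-D3(BJ)/def2-SVP in the gas phase, unless something else is named, and a barrier is counted from the minimum at the reactant end of the path. The far end of the path is fixed by a reaction energy of -8.4 kcal/mol in electronic energy between the minima at the two ends of the path at ωB97M-V/def2-TZVP//B3LYP-D3(BJ)/def2-SVP in the gas phase. The calculation finds a barrier of 60.4 kcal/mol in electronic energy above the minimum at the reactant end of the path at ωB97M-V/def2-TZVP//B3LYP-D3(BJ)/def2-SVP in the gas phase. Set against that height, the blind forecast of 38.0 kcal/mol for the barrier in electronic energy above the minimum at the reactant end of the path at ωB97M-V/def2-TZVP//B3LYP-D3(BJ)/def2-SVP in the gas phase was 22.4 kcal/mol too low.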